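`[Rh+2:5]<-1<-2<-3<-4(<-[c-]5(C)[c]4([c]1(C)[c]2([c]35C)C)C)([O:4]C(=[O:6])C(C)(C)C)<-[n:2]1c2c(ccc1-c1oc3c(cccc3)/c([cH:3]1)=N/O)cccc2`

Next to the metal, N2 of the quinoline holds Rh5 alongside the other groups, and the step looks like this: `[Rh+2:5]<-1<-2<-3<-4(<-[c-]5(C)[c]4([c]1(C)[c]2([c]35C)C)C)([O:4]C(=[O:6])C(C)(C)C)<-[n:2]1c2c(ccc1-c1oc3c(cccc3)/c([cH:3]1)=N/O)cccc2>>[Rh+2:5]<-1<-2<-3<-4<-5(<-[O:4]=C(C(C)(C)C)[OH:6])(<-[c]6(C)[c]2([c-]3(C)[c]5([c]64C)C)C)[c:3]2/c(c3ccccc3oc2-c2[n:2]1c1c(cc2)cccc1)=N\O` The ligands on Rh5 at the start include pentamethylcyclopentadienyl and pivalate. The drawing shows a metalation of an aromatic carbon by rhodium, with the proton passed to a bound carboxylate. As drawn, Rh5-C3 and H3-O6 form, and C3-H3 breaks. The neural network potential OrbMol v2 gave the coordinates and energies. The drawing leaves it out, but at the start C3 is in contact with Rh5. The oxime sits on the ring carbon beside C3, and O6 is the carboxylate oxygen pointing away from the metal. The system is a singly charged cation, taken without a counterion. The barrier counts from the form with one free carboxylate arm, not from the chelate.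

The forecaster saw the structures, the kind of step and a remark on the starting form, and no number. It reasoned that N2 anchored the substrate, that closing the bond from Rh5 to C3 would build a metallacycle, and that the contact between C3 and the metal had already paid much of the approach cost, leaving mainly the swing of O6 toward H3. It saw a cationic, electron-poor metal carrying a strongly donating ring, and it judged that the bulk of that ring, pressing on the quinoline's ring hydrogen and the tert-butyl group, would make the planarising twist between the quinoline and the benzopyran ring cost something. It took H3, on an alkene-like carbon next to the electron-withdrawing oxime-bearing carbon, to be moderately acidic, and it pictured the basic carboxylate, still held through O4, taking that hydrogen in a fairly easy transfer. It weighed the pre-organised start against the stabilising side-on contact and settled on a moderate barrier. The product, it thought, kept pivalic acid on the metal through its carbonyl oxygen, a weaker donor than the anionic carboxylate, but the new metal-carbon bond and the chelate offset that loss, leaving the step near thermoneutral, perhaps slightly uphill. At the transition state it pictured the metal-carbon bond as nearly formed and C3-H3 as clearly stretched, with the proton about midway and still somewhat nearer carbon.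

Now for what the calculation found. OrbMol v2 approximates ωB97M-V/def2-TZVPD, and a small network trained at this level on like steps corrected its electronic energies. Electronic energies hold no zero-point energy, while a hydrogen moves in this step. Barriers count from the starting minimum, in gas-phase electronic energy. The calculation locates a saddle point 6.1 kcal/mol above the start. The barrier rests on one starting conformer. On the barrier the forecaster named 13.0 kcal/mol, which is 6.9 kcal/mol too high. The step ends 6.8 kcal/mol below its start. That leaves 12.9 kcal/mol for the reverse step. On the end minus the start the forecaster said 1.0 kcal/mol, which is 7.8 kcal/mol too high.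

Next comes the geometry. At the transition state Rh5-C3 measures 2.20 Å; it is 2.43 Å at the start and 2.06 Å at the end. On Rh5-C3 at the transition state the forecaster offered 2.15 Å, which is 0.05 Å too short. At the start C3-H3 is 1.09 Å, at the saddle point 1.31 Å. On C3-H3 in the transition structure the forecaster said 1.38 Å, which is 0.07 Å too long. At the transition state H3-O6 is 1.31 Å, at the end 0.99 Å. At the saddle point the angle C3-H3-O6 comes to 174°. Rh5-O4 runs from 2.06 Å through 2.10 Å at the saddle point to 2.16 Å. The angle N2-Rh5-C3 is 77° in the transition structure and 78° at the end.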